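`CCC[C:4]#[N+:7][S-:9].C1CC1[CH:1]=[CH2:5]>>CCC[C:4]1=[N:7][S:9][C@@H:1](C2CC2)[CH2:5]1`

`CCC[C:4]#[N+:7][S-:9].COC(=O)O[CH:1]=[CH2:5]>>CCC[C:4]1=[N:7][S:9][C@@H:1](OC(=O)OC)[CH2:5]1`

The two reactions drawn here belong to one class: read from left to right, each is a 1,3-dipolar cycloaddition of a nitrile sulfide to an alkene.

The single change between the two drawings is one group on the alkene: the cyclopropyl member carries a cyclopropyl group, the methoxycarbonyloxy member a methoxycarbonyloxy group. The cyclopropyl group is a three-membered carbon ring, tied on through one of its carbons. The methoxycarbonyloxy group is tied on through an oxygen, which leads to a carbonyl carbon that also bears a methoxy group. The nitrile sulfide is the same molecule in both members: a propyl chain on C4, a triple bond from C4 to N7, and a bond from N7 to S9, with the positive charge drawn on N7 and the negative charge on S9. Each alkene is a terminal one: C5 is a bare methylene end, and C1 is the carbon with one hydrogen and the changed group. In both reactions two bonds form, C4-C5 and S9-C1, and no bond breaks outright. C4-N7 drops to a double bond, and C5-C1 drops to a single bond. The changed group stands directly on C1, a reacting atom that takes a new bond. Each product is a five-membered ring of three carbons, one nitrogen and one sulfur. The propyl chain stays on C4, and the changed group stays on C1, right beside the ring sulfur S9.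

No lower barrier is named where the two lie within 1.0 kcal/mol; a barrier means, for both members, the height above the separated molecules; the kind of energy and the level stay the same throughout: electronic energy, at B3LYP-D3(BJ)/def2-SVP; no structure is optimised anew in the solvent model: the geometries are the gas-phase ones. In the gas phase, the cyclopropyl member has a barrier of 4.2 kcal/mol and the methoxycarbonyloxy member one of 4.2 kcal/mol, alike to the tenth and so too close to call. In a conductor-like polarizable continuum model of acetonitrile one finds a barrier of 6.9 kcal/mol for the cyclopropyl member and of 8.2 kcal/mol for the methoxycarbonyloxy member: the cyclopropyl member has the lower barrier, by 1.3 kcal/mol. With the change of medium the cyclopropyl member's barrier moves by +2.7 kcal/mol and the methoxycarbonyloxy member's by +4.0 kcal/mol; the methoxycarbonyloxy member's barrier less the cyclopropyl member's makes a gap of 0.0 kcal/mol before the change and of +1.3 kcal/mol after, a move of 1.3 kcal/mol. For the 522 pairs counted in this class, which 364 reactions make up, 2.9 kcal/mol is the median size of a barrier's move and 0.6 kcal/mol that of a gap's; eight of ten gaps move by 1.2 kcal/mol or less; the order that is called in the gas phase, in 284 pairs, stands in the conductor-like model of acetonitrile in 235, is turned round in 1 and is too close to call in 48; this pair is one of those counted. If a further pair of this class is in question, take the gap in the gas phase as the estimate of the gap in the conductor-like model of acetonitrile, usually to within 1.2 kcal/mol; the barriers themselves move at least twice as far: 2.9 kcal/mol in the median against 0.6 kcal/mol; what is counted is what the change of medium does to a pair's gap, not the error of the continuum model. The gap of this pair moves by 1.3 kcal/mol, which lies beyond the 1.2 kcal/mol that covers eight cases of ten; in the gas phase the two are too close to call; in the conductor-like model of acetonitrile the cyclopropyl member has the lower barrier.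

How often such an estimate holds was counted on some computed cases of the class; for further cases it may hold less often.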